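The diene `FC(F)(F)[C:1]([CH:3]=[CH2:4])=[CH2:8]` carries a trifluoromethyl group on C1, an inner carbon joined to the methylene end C8 and to C3, and C3 in turn is joined to the methylene end C4. The aldehyde `N#Cc1cccc([CH:2]=[O:7])c1` has its carbonyl carbon C2 attached to an aromatic ring bearing a cyano group. C4 and C8 bear hydrogens alone, and C2 bears one hydrogen beside that ring.

The two diene ends can add across the carbonyl group in two orientations. In the para orientation C4-C2 and C8-O7 form, giving `N#Cc1cccc([C@@H:2]2[CH2:4][CH:3]=[C:1](C(F)(F)F)[CH2:8][O:7]2)c1`, with O7 on the methylene carbon next to C1. In the meta orientation C8-C2 and C4-O7 form, giving `N#Cc1cccc([C@@H:2]2[CH2:8][C:1](C(F)(F)F)=[CH:3][CH2:4][O:7]2)c1`, with C8 linking C2 to C1. Either way a six-membered ring closes, C1-C3 rises to a double bond and C1-C8, C3-C4 and C2-O7 drop to single bonds. Each orientation comes in an endo and an exo form, which gives four paths by name: exo para, endo meta, endo para and exo meta.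

The forecaster pictured C2 attaching to the diene while O7 stayed behind, and it reasoned that an allyl-cation-like fragment would spread over the three remaining diene carbons. On the para paths the trifluoromethyl group should stand on the central carbon of that fragment, where the forecaster expected that it would do little harm. On the meta paths it should stand on a charge-bearing end, and the forecaster judged that arrangement severely destabilised. The forecaster reasoned that both meta transition states would lie above both para ones. Within each orientation an endo aromatic ring lying over the diene should bring an attraction that would lower the barrier relative to exo. The forecaster expected that the barriers would rise from endo para through exo para and endo meta to exo meta.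

What follows is electronic energy at ωB97M-V/def2-TZVP on geometries from B3LYP-D3(BJ)/def2-SVP in the gas phase, with each barrier counted from the separated molecules, wherever nothing else is named. The blind forecast that the barriers would rise in the order the endo para path, the exo para path, the endo meta path and the exo meta path does not hold: in rising order of the barrier in electronic energy above the separated molecules at ωB97M-V/def2-TZVP//B3LYP-D3(BJ)/def2-SVP in the gas phase: the endo para path, 22.3 kcal/mol, and the endo meta path, 23.3 kcal/mol, about the same; the exo para path, 24.8 kcal/mol, and the exo meta path, 25.5 kcal/mol, about the same.

Taking the paths pair by pair, the barrier in electronic energy above the separated molecules at ωB97M-V/def2-TZVP//B3LYP-D3(BJ)/def2-SVP in the gas phase of the endo meta path and that of the endo para path lie 1.0 kcal/mol apart, which counts as about the same, and the endo para path and the endo meta path lie too close to name a winner. For the two para paths, the barrier in electronic energy above the separated molecules at ωB97M-V/def2-TZVP//B3LYP-D3(BJ)/def2-SVP in the gas phase of the endo para path lies 2.5 kcal/mol below that of the exo para path. Across the series the calculation has a range of 3.2 kcal/mol between the lowest and the highest value of the barrier in electronic energy above the separated molecules at ωB97M-V/def2-TZVP//B3LYP-D3(BJ)/def2-SVP in the gas phase in the series.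

In all four transition states the reacting atoms form a ring of six atoms. Bond orders are Wiberg bond orders in the IAO basis, at B3LYP-D3(BJ)/def2-SVP. Those orders let each forming bond be followed along its path. To begin, C4-C2 stands at 42% of its change in bond order at the transition state of the exo para path, and C8-O7 stands at 44% of its change in bond order. C8-O7 and C4-C2 are about equally far along at the transition state of the exo para path, with a synchronicity of 0.97 at the transition state of the exo para path. In the other orientation, C8-C2 stands at 43% of its change in bond order at the transition state of the endo meta path, and C4-O7 stands at 43% of its change in bond order. C4-O7 and C8-C2 are about equally far along at the transition state of the endo meta path, with a synchronicity of 0.99 at the transition state of the endo meta path. Back in the para orientation, C4-C2 stands at 42% of its change in bond order at the transition state of the endo para path, and C8-O7 stands at 45% of its change in bond order. At the transition state of the endo para path, C8-O7 and C4-C2 are about equally far along, with a synchronicity of 0.97 at the transition state of the endo para path. In the remaining member, C8-C2 stands at 43% of its change in bond order at the transition state of the exo meta path, and C4-O7 stands at 42% of its change in bond order. C8-C2 and C4-O7 are about equally far along at the transition state of the exo meta path, with a synchronicity of 0.99 at the transition state of the exo meta path. By these bond orders, the forecaster's picture of C2 attaching while O7 stayed behind does not hold. The transition state is central in all four paths.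

Now the products. In rising order of the reaction energy in electronic energy between the separate, relaxed molecules of the two sides at ωB97M-V/def2-TZVP//B3LYP-D3(BJ)/def2-SVP in the gas phase: the exo meta path, -28.5 kcal/mol, and the endo meta path, -27.8 kcal/mol, and the endo para path, -27.6 kcal/mol, and the exo para path, -27.6 kcal/mol, about the same.

The same transition states also carry a second set of barriers: the exo para path has a barrier on the exo para path of 19.7 kcal/mol in electronic energy above the separated molecules at B3LYP-D3(BJ)/def2-SVP in the gas phase, and the endo meta path has a barrier on the endo meta path of 17.2 kcal/mol in electronic energy above the separated molecules at B3LYP-D3(BJ)/def2-SVP in the gas phase. Beside these stand a barrier on the endo para path of 16.4 kcal/mol in electronic energy above the separated molecules at B3LYP-D3(BJ)/def2-SVP in the gas phase and a barrier on the exo meta path of 19.6 kcal/mol in electronic energy above the separated molecules at B3LYP-D3(BJ)/def2-SVP in the gas phase.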